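Start with the two molecules as drawn. In `O[CH2:2][CH:1]=[O:9]` the carbon C2 carries a hydroxyl group and the hydrogen H2, and it sits next to the aldehyde carbon C1 with its oxygen O9. In `C[CH2:11][CH2:10][OH:4]` the hydroxyl oxygen O4 bears H4 and is bonded to the methylene carbon C10, whose other neighbour is the methylene C11; a methyl group ends the chain.

The products are `O/[CH:2]=[CH:1]\[OH:9]`, `[O:4]=[CH2:10]` and `C[CH3:11]`, and the bookkeeping can be read straight off them. O4-H4 breaks and O9-H4 forms, which hands the alcohol's hydrogen to the aldehyde oxygen. C2-H2 breaks and H2-C11 forms, which gives ethane its new hydrogen. C10-C11 breaks, cutting the propanol chain. C1-O9 drops to a single bond, while C2-C1 rises to a double bond and C10-O4 rises to a double bond. At the saddle point the reacting atoms form a ring of eight. The saddle point and the minima on both sides were optimised at B3LYP-D3(BJ)/def2-SVP; the other levels are single points on those geometries.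

How high is the barrier for cutting a carbon-carbon bond in this way, and how does the number depend on the level at which it is quoted? A word on conventions: what follows is electronic energy at B3LYP-D3(BJ)/def2-SVP in the gas phase wherever nothing else is named, with each barrier counted from the separated molecules.

The shifts come before the barriers. Set against B3LYP-D3(BJ)/def2-SVP, M06-2X/def2-TZVP//B3LYP-D3(BJ)/def2-SVP raises the barrier, counted from the separated molecules, by 8.9 kcal/mol, both in electronic energy in the gas phase. For the remaining level, set against B3LYP-D3(BJ)/def2-SVP, ωB97M-V/def2-TZVP//B3LYP-D3(BJ)/def2-SVP raises the barrier, counted from the separated molecules, by 11.5 kcal/mol, both in electronic energy in the gas phase.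

Now the barriers themselves, in the same order of levels: on the geometries optimised at B3LYP-D3(BJ)/def2-SVP, the saddle point's and those of the minima on both sides, the barrier in electronic energy above the separated molecules in the gas phase comes to 71.6 kcal/mol at B3LYP-D3(BJ)/def2-SVP, 80.5 kcal/mol at M06-2X/def2-TZVP and 83.1 kcal/mol at ωB97M-V/def2-TZVP.

What about the energy balance between the two sides? The geometry's own level gives a reaction energy of 25.5 kcal/mol in electronic energy between the separate, relaxed molecules of the two sides at B3LYP-D3(BJ)/def2-SVP in the gas phase. Next comes a reaction energy of 26.3 kcal/mol in electronic energy between the separate, relaxed molecules of the two sides at M06-2X/def2-TZVP//B3LYP-D3(BJ)/def2-SVP in the gas phase. The series closes with a reaction energy of 26.3 kcal/mol in electronic energy between the separate, relaxed molecules of the two sides at ωB97M-V/def2-TZVP//B3LYP-D3(BJ)/def2-SVP in the gas phase.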